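In `C=[C:2]1[O:6][C:1](=O)[C@:7]1(C)C(=O)OCC>>C=[C:2]=[O:6].CCOC(=O)[C:7](C)=[C:1]=O` the bonds that have to be broken are C7-C2 and C1-O6, and none has to be made between atoms that are apart in the reactant; C7-C1 and O6-C2 remain, and each rises to a double bond. As drawn, from left to right, this step is a [2+2] cycloreversion of a 4-alkylidene beta-lactone to two ketenes. The reactant `C=[C:2]1[O:6][C:1](=O)[C@:7]1(C)C(=O)OCC` is built on a four-membered ring of C2, O6, C1 and C7, taken in that order around the ring, which the bond from C7 to C2 closes. O6 is the ring oxygen, and it links C2 to C1. C2 carries an exocyclic methylene group through a double bond. C1 is a carbonyl carbon with its own exocyclic oxygen, so O6 and C1 make up the ester linkage of the lactone. C7 is a quaternary carbon and the one stereocentre drawn: besides its ring neighbours C1 and C2, it bears a methyl group and an ethyl ester group. None of the four ring atoms carries a hydrogen. The two bonds that break, C7-C2 and C1-O6, share no atom, and they are opposite sides of the ring. No ring remains in the products. In `C=[C:2]=[O:6]`, O6-C2 is the new double bond, and C2 bears the methylene end and O6. In `CCOC(=O)[C:7](C)=[C:1]=O`, C7-C1 is the new double bond, C1 bears C7 and its carbonyl oxygen, and C7, now without a stereocentre, bears the methyl group and the ethyl ester group. The geometries come from B3LYP-D3(BJ)/def2-SVP; the barriers, electronic energies in the gas phase, count from the reactant at its lowest located minimum. Between B3LYP-D3(BJ)/def2-SVP and ωB97M-V/def2-TZVP this step's barrier moves by +2.1 kcal/mol: from 47.2 kcal/mol to 49.3 kcal/mol. Of its class 55 steps are computed alike: for them that move has a median of +2.0 kcal/mol, and eight of ten lie between +0.8 kcal/mol and +3.6 kcal/mol: this step lies inside that span. In eight of ten or more of these steps the class's median, added to the barrier at B3LYP-D3(BJ)/def2-SVP, gave the barrier at ωB97M-V/def2-TZVP to within 1.6 kcal/mol: on a next step of the class computed alike allow for that much. For this step too the sum came within the allowance: 49.2 kcal/mol, 0.1 kcal/mol from its barrier at ωB97M-V/def2-TZVP; without the median added the miss is 2.1 kcal/mol; this step is one of the 55 steps counted.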